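`FC(F)c1cccc[n:1]1.C[C:7](=[O:6])[O:2][OH:8]`

How high is the barrier of the step below at each level of theory, and how far does each value stand from the value at the level of the geometry?

N1 is the ring nitrogen of a pyridine, and the ring carbon next to N1 bears the difluoromethyl group. In the peracid, O8 is the end oxygen: it carries H8 and is joined to O2. O2 is joined to C7, and C7 carries a methyl group and is double-bonded to O6. The step as drawn is `FC(F)c1cccc[n:1]1.C[C:7](=[O:6])[O:2][OH:8]>>FC(F)c1cccc[n+:1]1[O-:8].C[C:7]([OH:6])=[O:2]`. As drawn, from left to right, this step is an oxidation of a pyridine at nitrogen to its N-oxide by a peracid. N1-O8 forms and H8-O6 forms, while O8-H8 and O8-O2 break. Within the acid group, O2-C7 rises to a double bond and C7-O6 drops to a single bond.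

The saddle point and the minima on both sides were optimised at B3LYP-D3(BJ)/def2-SVP in the gas phase, and every other level is a single point on those geometries. Three questions are open. What barrier does each level give? What reaction energy does each level give? By how much does each single point shift the barrier?

Unless something else is named, an energy here is an electronic energy at B3LYP-D3(BJ)/def2-SVP in the gas phase, and a barrier is counted from the separated molecules. At the level of the geometry, the step has a barrier in electronic energy above the separated molecules at B3LYP-D3(BJ)/def2-SVP in the gas phase that comes to 13.6 kcal/mol. The first single point yields a barrier in electronic energy above the separated molecules at B3LYP-D3(BJ)/6-31G(d)//B3LYP-D3(BJ)/def2-SVP in the gas phase that comes to 13.5 kcal/mol. The second yields a barrier in electronic energy above the separated molecules at B3LYP-D3(BJ)/def2-TZVP//B3LYP-D3(BJ)/def2-SVP in the gas phase that comes to 15.9 kcal/mol. With the third, the calculation arrives at a barrier in electronic energy above the separated molecules at PBE0-D3(BJ)/def2-TZVP//B3LYP-D3(BJ)/def2-SVP in the gas phase that comes to 19.6 kcal/mol. The fourth brings a barrier in electronic energy above the separated molecules at M06-2X/6-311+G(d,p)//B3LYP-D3(BJ)/def2-SVP in the gas phase that comes to 26.1 kcal/mol.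

Now the reaction energies, in the same order of levels. The step starts this series with a reaction energy of -25.1 kcal/mol in electronic energy between the separate, relaxed molecules of the two sides at B3LYP-D3(BJ)/def2-SVP in the gas phase. The first single point yields a reaction energy of -22.0 kcal/mol in electronic energy between the separate, relaxed molecules of the two sides at B3LYP-D3(BJ)/6-31G(d)//B3LYP-D3(BJ)/def2-SVP in the gas phase. The second yields a reaction energy of -23.2 kcal/mol in electronic energy between the separate, relaxed molecules of the two sides at B3LYP-D3(BJ)/def2-TZVP//B3LYP-D3(BJ)/def2-SVP in the gas phase. With the third, the calculation arrives at a reaction energy of -24.7 kcal/mol in electronic energy between the separate, relaxed molecules of the two sides at PBE0-D3(BJ)/def2-TZVP//B3LYP-D3(BJ)/def2-SVP in the gas phase. The fourth brings a reaction energy of -23.2 kcal/mol in electronic energy between the separate, relaxed molecules of the two sides at M06-2X/6-311+G(d,p)//B3LYP-D3(BJ)/def2-SVP in the gas phase.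

That leaves the shifts of the barrier against the level of the geometry, taken once more in this order. For the first single point, in electronic energy in the gas phase, the change from B3LYP-D3(BJ)/def2-SVP to B3LYP-D3(BJ)/6-31G(d)//B3LYP-D3(BJ)/def2-SVP moves the barrier, counted from the separated molecules, by 0.1 kcal/mol, which counts as about the same. For the second, in electronic energy in the gas phase, the change from B3LYP-D3(BJ)/def2-SVP to B3LYP-D3(BJ)/def2-TZVP//B3LYP-D3(BJ)/def2-SVP raises the barrier, counted from the separated molecules, by 2.3 kcal/mol. For the third, in electronic energy in the gas phase, the change from B3LYP-D3(BJ)/def2-SVP to PBE0-D3(BJ)/def2-TZVP//B3LYP-D3(BJ)/def2-SVP raises the barrier, counted from the separated molecules, by 6.0 kcal/mol. For the fourth, in electronic energy in the gas phase, the change from B3LYP-D3(BJ)/def2-SVP to M06-2X/6-311+G(d,p)//B3LYP-D3(BJ)/def2-SVP raises the barrier, counted from the separated molecules, by 12.5 kcal/mol.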